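The forecaster could see the structures, the bonds that change, the level, the medium and the question asked, and it could see no number of the calculation. The step as drawn is `C[N:6]=[N+:2]=[N-:9].Fc1ccc(C[C:7]#[CH:8])cc1>>C[n:6]1[n:2][n:9][c:7](Cc2ccc(F)cc2)[cH:8]1`.

As drawn, from left to right, this step is a 1,3-dipolar cycloaddition of an azide to an alkyne.

Partner A is `C[N:6]=[N+:2]=[N-:9]`, which bears N2, N6 and N9, and partner B is `[CH:8]#[C:7]Cc1ccc(F)cc1`, which bears C7 and C8.

What do the drawings show? In partner A the three nitrogens form a chain, with the methyl group on N6, a formal plus charge on N2 and a formal minus charge on N9. In partner B, C8 is the end of the triple bond and carries hydrogen, while C7 carries a methylene group that leads to a benzene ring with fluorine opposite. Two bonds form, N6-C8 and N9-C7, and the product holds a ring of five atoms.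

How high should the barrier be? The forecaster reasoned that the barrier would be governed by the cost of bending the two linear partners toward the ring geometry and by the match of their frontier orbitals. It expected little help from the substituents. The methyl group on N6 was thought to be a weak donor. The forecaster judged that a saturated carbon would insulate the triple bond from the benzene ring, and it thought that the distant fluorine could not reach the reacting atoms. It expected no strong polarization between the two partners. The forecaster concluded that the barrier would be of the kind found for purely thermal, uncatalyzed additions of this sort.

What should the transition state look like? Both forming bonds should stand well above a covalent length and well below van der Waals contact. The forecaster reasoned that both bonds would be only partly formed and that the partners would be only moderately distorted. It concluded that the transition state would sit centrally on the path.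

Now the calculation, and first the geometry of the crossing point. In the optimised structure the saddle point has a single imaginary frequency of 406i cm-1, and the path has a single stage. The bond from the methyl-bearing nitrogen to the terminal carbon appears as N6-C8 at 2.18 Å at the transition state. The forecast of 2.18 Å for N6-C8 turned out exactly right, which counts as a hit. The other new bond appears as N9-C7 at 2.20 Å. The forecast of 2.30 Å for N9-C7 turned out 0.10 Å too long, which counts as a hit. For scale, the finished ring has N6-C8 at 1.36 Å at the product end of the path and N9-C7 at 1.36 Å.

How high is the climb to that point? The level is PBE0-D3(BJ)/def2-TZVP//B3LYP-D3(BJ)/def2-SVP in the gas phase, the energies are given in electronic energy and a barrier is counted from the complex of the two partners, unless something else is named. A first figure for orientation is a 14.4 kcal/mol barrier at B3LYP-D3(BJ)/def2-SVP in the gas phase, in electronic energy, above the separated molecules. The figure that settles the question is a 20.5 kcal/mol barrier at PBE0-D3(BJ)/def2-TZVP//B3LYP-D3(BJ)/def2-SVP in the gas phase, in electronic energy, above the complex of the two partners. The blind forecast of 27.5 kcal/mol for the barrier in electronic energy above the complex of the two partners at PBE0-D3(BJ)/def2-TZVP//B3LYP-D3(BJ)/def2-SVP in the gas phase turned out 7.0 kcal/mol too high.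

Where does the path end? Its far side brings a -76.2 kcal/mol reaction energy at PBE0-D3(BJ)/def2-TZVP//B3LYP-D3(BJ)/def2-SVP in the gas phase, in electronic energy, between the minima at the two ends of the path.

What does reaching the saddle-point geometry cost each partner? The electronic distortion energy of partner B at B3LYP-D3(BJ)/def2-SVP in the gas phase, 7.9 kcal/mol, is smaller than that of partner A, 18.3 kcal/mol. Against these costs stands an electronic interaction energy of -11.7 kcal/mol between the two distorted partners at the transition state at B3LYP-D3(BJ)/def2-SVP in the gas phase.

Which pairing of frontier orbitals has the narrower gap? The gap from the HOMO of partner A to the LUMO of partner B at B3LYP-D3(BJ)/def2-SVP, 6.4 eV, is larger than the gap from the HOMO of partner B to the LUMO of partner A at B3LYP-D3(BJ)/def2-SVP, 5.9 eV.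

The last question concerns the position of the transition state on the path. The bond orders are of Wiberg's kind, in the IAO basis and the charges are IAO charges, at B3LYP-D3(BJ)/def2-SVP. Within the partners the calculation shows N6-N2 with a bond order of 1.47 at the transition state, N2-N9 with a bond order of 2.11 and C8-C7 with a bond order of 2.54. The new bonds show N6-C8 with a bond order of 0.28 and N9-C7 with a bond order of 0.29. N6-C8 has covered 22% of the way to its product bond order, and N9-C7 has covered 21% of the way to its product bond order. The two forming bonds have made 22% of their change in bond order on average. The blind forecast that the transition state would be central does not hold: the transition state is early. With the geometries unchanged, a better level, ωB97M-V/def2-TZVP, gives this step a barrier of 23.1 kcal/mol above the complex of the two partners and a reaction energy of -73.2 kcal/mol.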